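`C1COC([C:2]#[N+:9][S-:6])O1.CS[CH:8]=[CH2:3]>>CS[C@@H:8]1[C:2](C2OCCO2)=[N:9][S:6][CH2:3]1`

`Fc1ccccc1[C:2]#[N+:9][S-:6].CS[CH:8]=[CH2:3]>>CS[C@@H:8]1[C:2](c2ccccc2F)=[N:9][S:6][CH2:3]1`

As drawn, from left to right, either reaction is a 1,3-dipolar cycloaddition of a nitrile sulfide to an alkene.

One change separates the two structures: the group on C2. In the 1,3-dioxolan-2-yl member it is a saturated five-membered ring with two oxygens, attached through the carbon between them. In the 2-fluorophenyl member it is a benzene ring with fluorine on the carbon next to the point of attachment. Everything else is shared. Each nitrile sulfide is the chain C2, N9, S6, drawn with a triple bond C2-N9, positive charge on N9 and negative charge on S6. The alkene is methyl vinyl sulfide in both: C8 carries the sulfur of the methylthio group, and C3 is the terminal methylene. In both reactions two bonds form, C2-C8 and S6-C3, and no bond is drawn as breaking. C8-C3 drops to a single bond, and C2-N9 is drawn double in the product. The changed group stands directly on C2, an atom that takes on a new bond. Each product is a five-membered ring of sulfur, nitrogen and three carbons, with sulfur bonded to nitrogen. The changed group stays on the ring carbon of the carbon-nitrogen double bond, and the methylthio group sits on the ring carbon beside it.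

One set of geometries, from the gas phase, serves both media; electronic energy and the level B3LYP-D3(BJ)/def2-SVP apply to every barrier here; both members' barriers are counted from the separated molecules; gaps of 1.0 kcal/mol or less are left uncalled.

The barriers in the gas phase are 2.9 kcal/mol for the 1,3-dioxolan-2-yl member and 6.1 kcal/mol for the 2-fluorophenyl member, a gap of 3.2 kcal/mol with the 1,3-dioxolan-2-yl member as the lower.

In a conductor-like polarizable continuum model of acetonitrile the calculation gives 6.1 kcal/mol for the 1,3-dioxolan-2-yl member and 9.6 kcal/mol for the 2-fluorophenyl member, a gap of 3.5 kcal/mol with the 1,3-dioxolan-2-yl member as the lower.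

Going from the gas phase to the conductor-like model of acetonitrile, the barrier of the 1,3-dioxolan-2-yl member moves by +3.2 kcal/mol, that of the 2-fluorophenyl member by +3.5 kcal/mol; the gap between the two, counted as the 2-fluorophenyl member's barrier less the 1,3-dioxolan-2-yl member's, changes from +3.2 kcal/mol to +3.5 kcal/mol, by 0.3 kcal/mol.

Over 522 counted pairs, made of 364 reactions of this class, a single barrier moves by a median of 2.9 kcal/mol, the gap of a pair by a median of 0.6 kcal/mol, signs left aside; eight of ten gaps stay within 1.2 kcal/mol; the order that is called in the gas phase, in 284 pairs, stands in the conductor-like model of acetonitrile in 235, is turned round in 1 and is too close to call in 48; this pair is among those counted.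

For a further pair of this class, the gap in the conductor-like model of acetonitrile is estimated as the gap in the gas phase, plus or minus 1.2 kcal/mol in eight cases of ten; the barriers themselves move at least twice as far: 2.9 kcal/mol in the median against 0.6 kcal/mol; what is counted is what the change of medium does to a pair's gap, not the error of the continuum model.

For this pair the gap's move is 0.3 kcal/mol: within the 1.2 kcal/mol that covers eight cases of ten; the order of the two holds, with the 1,3-dioxolan-2-yl member the lower in the gas phase as in the conductor-like model of acetonitrile.

How often such an estimate holds was counted on some computed cases of the class; for further cases it may hold less often.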